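Read the two partners as drawn. `O=[C:3]=[O:2]` is a linear molecule with one carbon, C3, held between two oxygens, of which O2 takes part and the other looks on. `C=[CH:5][NH2:9]` carries an amino group, N9, directly on the alkene carbon C5, whose neighbour is a terminal methylene end. In the product `C=[CH:5][O:2][C:3]([NH2:9])=O` the nitrogen sits on C3 and the oxygen O2 sits on C5. Two new bonds are needed, then: C3-N9 forms and C5-O2 forms. One old bond, N9-C5, breaks. The whole exchange is `O=[C:3]=[O:2].C=[CH:5][NH2:9]>>C=[CH:5][O:2][C:3](=O)[NH2:9]`, and the reacting atoms C3, N9, C5 and O2 make a ring of four atoms at the transition state.

What would one say from the structures alone? The forecaster reasoned that the amino nitrogen is a good nucleophile and that the carbon of the other partner is a good electrophile. It therefore expected C3-N9 to change before C5-O2 and at small cost. The forecaster thought that handing the vinyl group from nitrogen to oxygen would be the costly part, since the nitrogen's bond to the alkene carbon should be reluctant to open. That costly part was expected to lie near the product end, so the transition state should be late. The forecaster pictured two distinct phases and concluded that the path would run in two stages through its single transition state. With no catalyst and no relay at hand, it expected a very high barrier.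

Now the walk along the path, with two conventions set down beforehand. For the energies, barriers are counted from the complex of the two partners; unless something else is named they are given in electronic energy, in the gas phase, at B3LYP-D3(BJ)/def2-SVP. For the bonds, by bond order is meant the Wiberg bond order in the IAO basis, by charge the IAO charge.

The place to look at is the four-atom ring around the middle of the stretch, with the old nitrogen bond and the two new contacts side by side: at 51% of the stretch of the path in which the bonds change the electronic energy at B3LYP-D3(BJ)/def2-SVP in the gas phase is 67.2 kcal/mol above the complex of the two partners, with C3-N9 at 1.55 Å (bond order 0.76), C5-O2 at 1.83 Å (0.36), N9-C5 at 1.70 Å (0.74). The top of the climb comes beyond this point, and the optimised saddle point stands for a barrier of 70.7 kcal/mol in electronic energy above the complex of the two partners at B3LYP-D3(BJ)/def2-SVP in the gas phase. A single-point energy on the same geometry yields a barrier of 70.9 kcal/mol in electronic energy above the complex of the two partners at ωB97M-V/def2-TZVP//B3LYP-D3(BJ)/def2-SVP in the gas phase. On the height, the blind forecast of 55.0 kcal/mol for the barrier in electronic energy above the complex of the two partners at B3LYP-D3(BJ)/def2-SVP in the gas phase lies 15.7 kcal/mol under the calculated value.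

Where along the bond changes does that summit stand? The blind forecast that the transition state would be late does not hold: judged by how far the bond changes have come, the transition state is central.

Beyond the summit the thing to watch is the vinyl carbon C5, with its leaving nitrogen on one side and its incoming oxygen on the other: at 74% of the stretch of the path in which the bonds change the electronic energy at B3LYP-D3(BJ)/def2-SVP in the gas phase is 55.0 kcal/mol above the complex of the two partners, with C3-N9 at 1.45 Å (bond order 0.94), C5-O2 at 1.56 Å (0.82), N9-C5 at 2.00 Å (0.21).

How do the two bonds at C5 relate to each other? In the calculation, along the path C5-O2 and N9-C5 change together. Concerning the sequence of the two new bonds, the blind forecast that C3-N9 would change before C5-O2 along the path has the numbers leaning in its favour: they put C3-N9 ahead, though not by enough on every measure for a firm call. As for the shape of the whole path, the forecast that the path would run in two stages does not hold: the path runs in one stage.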